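Read the groups off the drawing: `O=[S@:8]1[CH2:5][CH:7]=[CH:1][C@@H:2](c2ccccc2F)[O:6]1>>O=[S:8]=[O:6].Fc1ccccc1/[CH:2]=[CH:1]\[CH:7]=[CH2:5]`. What sits on the reacting atoms? C2 carries one hydrogen and a benzene ring with fluorine ortho to the point of attachment, C5 is a methylene, and S8 bears an exocyclic oxygen drawn with a double bond. The step drawn here, read from left to right, is a retro-hetero-Diels-Alder loss of sulfur dioxide from a sultine to a diene. On the left you have one molecule, a six-membered ring running S8, C5, C7, C1, C2, O6, with a double bond between C7 and C1. On the right you have two molecules: sulfur dioxide, and an open chain of four carbons whose ends are the methylene C5 and the aryl-bearing C2. Which bonds are gone? C5-S8 breaks, and C2-O6 breaks. What is new on the right? C5-C7 rises to a double bond, C1-C2 rises to a double bond, and C7-C1 drops to a single bond. And the sulfur? O6-S8 rises to a double bond, which gives S8 two doubly bonded oxygens. Look at the diene as drawn, and you find the aryl ring and C7 cis across C1-C2. Each reaction energy is taken between the separate, relaxed molecules of the two sides; the comparison is of electronic energies in the gas phase; one set of geometries, optimised at B3LYP-D3(BJ)/def2-SVP, serves both levels. This step's reaction energy is 13.1 kcal/mol at B3LYP-D3(BJ)/def2-SVP and 7.4 kcal/mol at ωB97M-V/def2-TZVP: the reaction energy shifts by -5.7 kcal/mol. Among the 326 steps counted for this class, the shift has its median at -5.8 kcal/mol; -6.9 kcal/mol to -4.1 kcal/mol holds eight of ten; among those counted, this step lies inside that span. For a further step of this class, the reaction energy at ωB97M-V/def2-TZVP is estimated as the one at B3LYP-D3(BJ)/def2-SVP less 5.8 kcal/mol, usually to within 1.7 kcal/mol, that span's farthest reach from its median; the margin is on the shift between the two levels alone, not on how accurate either level is. Applied to this step, the rule turns 13.1 kcal/mol into 7.3 kcal/mol (less 5.8 kcal/mol), against 7.4 kcal/mol at ωB97M-V/def2-TZVP; the difference, 0.1 kcal/mol, is inside the margin.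

How often such an estimate holds was counted on some computed cases of the class; for further cases it may hold less often.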